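`[Cl:2][C:4][Cl:5].Fc1cccc([C:1]#[C:9]c2ccccc2)c1`

Two chlorine atoms, Cl2 and Cl5, sit on the divalent carbon C4 of dichlorocarbene, `[Cl:2][C:4][Cl:5]`, and they are its only neighbours. The other reactant, `Fc1cccc([C:1]#[C:9]c2ccccc2)c1`, is a diarylalkyne: the triple bond joins C1 and C9, C9 carries an unsubstituted phenyl ring, and C1 carries a phenyl ring with a fluorine atom meta to the alkyne. The product is `Fc1cccc(C2=C(c3ccccc3)C2(Cl)Cl)c1`, a dichlorocyclopropene. The whole step as drawn is `[Cl:2][C:4][Cl:5].Fc1cccc([C:1]#[C:9]c2ccccc2)c1>>Fc1cccc([C:1]2=[C:9](c3ccccc3)[C@:4]2([Cl:2])[Cl:5])c1`. As drawn, from left to right, this step is an addition of a singlet carbene to an alkyne (a cyclopropene forms). Two bonds are new on the product side, C4-C1 and C4-C9, and both share the carbene carbon C4. C1-C9, a triple bond in the alkyne, stands as a double bond in the product, and the third bond between these two atoms is gone. The new ring of the product has three members: C1, C9 and C4. C4 has two neighbours in the carbene and four in the product, namely Cl2, Cl5, C1 and C9. C1 and C9 each have two neighbours in the alkyne and three in the product. These two carbons are distinct as drawn, each with its own aryl ring, and C4-C1 and C4-C9 are distinct bonds. The product contains every atom of both reactants. Both levels are run on one set of geometries, from B3LYP-D3(BJ)/def2-SVP; the comparison is of electronic energies in the gas phase; reaction energies are differences between the separate, relaxed molecules of the two sides. The reaction energy of this step is -75.9 kcal/mol at B3LYP-D3(BJ)/def2-SVP, -68.2 kcal/mol at B3LYP-D3(BJ)/def2-TZVP; that is a shift of +7.7 kcal/mol. In this class, with 239 steps counted, the median shift is +8.1 kcal/mol, with eight of ten between +6.8 kcal/mol and +9.2 kcal/mol; this step, one of those counted, lies inside that span. With a further step of this class in hand, add 8.1 kcal/mol to its reaction energy at B3LYP-D3(BJ)/def2-SVP to estimate the one at B3LYP-D3(BJ)/def2-TZVP, allowing 1.3 kcal/mol (how far that span reaches from its median); what the margin covers is the shift's spread among the counted steps, not the error of either level. Applied to this step, the rule turns -75.9 kcal/mol into -67.8 kcal/mol (plus 8.1 kcal/mol); the calculation at B3LYP-D3(BJ)/def2-TZVP has -68.2 kcal/mol; the difference, 0.4 kcal/mol, is inside the margin.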